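What sits on the reacting atoms, as drawn? The reactant `CC(C)(C)OC(=O)[C:3]1=[CH:2][CH2:7][S:4](=O)(=O)[CH2:6]1` has a ring of five atoms. C3 carries the tert-butyl ester group and is joined by a double bond to C2, which carries a single hydrogen. C6 and C7 are methylene carbons, and each of them is bonded to S4, a sulfur that also holds two oxygens. C6 is bonded to the carbon that bears the ester group, and C7 is bonded to the carbon that bears a hydrogen. The two methylene ends are therefore not alike.

The step drawn here, read from left to right, is a cheletropic loss of sulfur dioxide from a 3-sulfolene to a diene.

What must happen to the bonds can also be read from the drawing. C7-S4 and C6-S4 break. C7-C2 rises to a double bond, C3-C6 rises to a double bond, and C2-C3 drops to a single bond. The sulfur and its two oxygens leave as `O=S=O`, and the four ring carbons stay behind with the ester group as the diene `C=CC(=C)C(=O)OC(C)(C)C`. A drawing names the bonds; it does not say how they move or what that costs.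

The forecaster reasoned that the two breaking bonds belonged to one cyclic reorganisation of electrons. It concluded that the step should run as a single event with no intermediate. The ester on C3 was thought to break the symmetry slightly. The forecaster argued that this ester should stabilise radical or negative character developing at C3. It expected C6-S4 to change slightly before C7-S4 on that account. The transition state was expected to be central. The forecaster reasoned that conjugation of the ester with the forming diene would trim the barrier a little from what a ring of this kind should need.

Each of those claims needs a test. Four questions come out of them: how many stages the path has, where its top lies, how high that top stands, and which carbon-sulfur bond moves ahead. Before any figure can be weighed, its terms have to be fixed. What follows is electronic energy at B3LYP-D3(BJ)/def2-SVP in the gas phase wherever nothing else is named, with each barrier counted from the minimum at the reactant end of the path. Bond orders are Wiberg bond orders in the IAO basis.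

How many stages does the path pass through? The blind forecast that the path would run in one stage holds: the path has a single stage.

Now the path itself, from the reactant end. The distances to watch on the climb are those from S4 to C7 and to C6. At 26% of the stretch of the path in which the bonds change the electronic energy at B3LYP-D3(BJ)/def2-SVP in the gas phase is 13.8 kcal/mol above the minimum at the reactant end of the path, with C7-S4 at 2.16 Å (bond order 0.52), C6-S4 at 1.98 Å (0.63).

Where does the climb stop? The transition state comes at 48% of the stretch of the path in which the bonds change. What do the two bonds look like at that point? At 48% of the stretch of the path in which the bonds change the electronic energy at B3LYP-D3(BJ)/def2-SVP in the gas phase is 19.4 kcal/mol above the minimum at the reactant end of the path, with C7-S4 at 2.44 Å (bond order 0.28), C6-S4 at 2.21 Å (0.41).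

How much does it cost to reach that point? The climb comes out as a 19.4 kcal/mol barrier in electronic energy above the minimum at the reactant end of the path at B3LYP-D3(BJ)/def2-SVP in the gas phase. Beside it stands a 33.6 kcal/mol barrier in electronic energy above the minimum at the reactant end of the path at ωB97M-V/def2-TZVP//B3LYP-D3(BJ)/def2-SVP in the gas phase. Height first: the blind forecast of 31.0 kcal/mol for the barrier in electronic energy above the minimum at the reactant end of the path at B3LYP-D3(BJ)/def2-SVP in the gas phase was 11.6 kcal/mol too high. For the position along the path, the blind forecast that the transition state would be central holds: judged by how far the bond changes have come, the transition state is central.

Do the two carbon-sulfur bonds move one after the other? The test is where on the path each bond reaches the middle of its change. C7-S4 is half changed at 40% of the stretch of the path in which the bonds change. C6-S4 is half changed at 50% of that stretch. On the sequence, the blind forecast that C6-S4 would change before C7-S4 along the path is one that the numbers lean against: they put C7-S4 ahead, though not by enough on every measure for a firm call.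

What is left on the far side of the top? The same two distances are the ones to read, along with the energy. At 97% of the stretch of the path in which the bonds change the electronic energy at B3LYP-D3(BJ)/def2-SVP in the gas phase is 8.7 kcal/mol above the minimum at the reactant end of the path, with C7-S4 at 2.93 Å (bond order 0.04), C6-S4 at 2.77 Å (0.07). At 97% of that stretch the path is not yet at its end: the energy there lies 8.4 kcal/mol above the minimum at the product end of the path. The calculation gives a reaction energy of 0.3 kcal/mol in electronic energy between the minima at the two ends of the path at B3LYP-D3(BJ)/def2-SVP in the gas phase. The def2-SVP basis is too small for the bonds of oxidised sulfur. For steps of this kind the more reliable ωB97M-V/def2-TZVP puts the reaction energy about 13 kcal/mol higher than B3LYP-D3(BJ)/def2-SVP does, which would make it about +13 kcal/mol for this step.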